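A: Start with the drawing, `Cc1cc(N)[nH:1][cH:5]1`. It is a five-membered ring with one nitrogen, N1, which already bears a hydrogen of its own. C5 sits next to N1 and carries H5. The carbon on the other side of C5 bears a methyl group, and the carbon on the other side of N1 bears an amino group.

B: And the product?

A: `CC1=[C-:5][NH2+:1]C(N)=C1`. H5 has moved across one ring bond. C5-H5 breaks and N1-H5 forms. N1 ends with two hydrogens and a formal positive charge, and C5 ends with a formal negative charge. The three reacting atoms make a ring of three at the transition state.

B: What would one expect from that alone?

A: A forecaster who saw only the structures reasoned that the nitrogen lone pair is tied up in the ring. It expected C5-H5 to stretch considerably before N1 could bind H5, so that the breaking would run ahead of the forming. The forecaster thought the two changes would stay coupled, with no intermediate between them.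

B: And the position of the saddle point?

A: The forecaster judged that the charge-separated product should lie very high above the reactant. It expected the transition state to look like that product, with H5 already close to N1. For the height, the forecaster argued that a shift through so tight an arrangement should cost well above an ordinary proton transfer.

B: Then walk the path. Conventions before anything else.

A: For the energies, what follows is electronic energy at B3LYP-D3(BJ)/def2-SVP in the gas phase wherever nothing else is named, with each barrier counted from the minimum at the reactant end of the path. For the bonding, the bond orders are of Wiberg's kind, in the IAO basis and the charges are IAO charges.

B: Where does H5 stand near the reactant end of the bond-changing stretch?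

A: Look at both of its contacts there: 26% into the stretch of the path in which the bonds change, the electronic energy at B3LYP-D3(BJ)/def2-SVP in the gas phase stands at 75.8 kcal/mol above the minimum at the reactant end of the path; N1-H5 is 1.43 Å long (bond order 0.16), C5-H5 is 1.21 Å long (0.74).

B: Now the top. How high is it?

A: The calculation gives a barrier of 91.4 kcal/mol in electronic energy above the minimum at the reactant end of the path at B3LYP-D3(BJ)/def2-SVP in the gas phase. On the same geometry it gives a barrier of 88.6 kcal/mol in electronic energy above the minimum at the reactant end of the path at ωB97M-V/def2-TZVP//B3LYP-D3(BJ)/def2-SVP in the gas phase.

B: How does the estimate stand against that?

A: On the height, the blind forecast of 68.0 kcal/mol for the barrier in electronic energy above the minimum at the reactant end of the path at B3LYP-D3(BJ)/def2-SVP in the gas phase came out 23.4 kcal/mol too low.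

B: Where on the stretch is the saddle point?

A: The calculation finds that the transition state lies at 58% of the stretch of the path in which the bonds change. On its position, the blind forecast that the transition state would be late holds: judged by how far the bond changes have come, the transition state is late.

B: Does one bond run in front of the other?

A: The midpoints of the two changes can be placed side by side: C5-H5 is half changed at 47% of the stretch of the path in which the bonds change, and N1-H5 is half changed at 51% of that stretch. At the top itself, at the transition state, C5-H5 and N1-H5 are about equally far along. On the sequence, the blind forecast that C5-H5 would change before N1-H5 along the path stays open: the calculation does not settle it.

B: Is there any break in the path between the two changes?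

A: On the shape, the forecast that the path would run in one stage holds: the path has a single stage.

B: Then finish at the product end. What holds H5 there, and what is the energy?

A: Look again at the two contacts of H5: 93% into the stretch of the path in which the bonds change, the electronic energy at B3LYP-D3(BJ)/def2-SVP in the gas phase stands at 85.3 kcal/mol above the minimum at the reactant end of the path; N1-H5 is 1.04 Å long (bond order 0.81), C5-H5 is 1.79 Å long (0.07).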